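Which bonds have to be made, and which broken, between the labelled atoms of `C[C:8](=[O:2])[CH:4]=[C:1]=[O:6].Clc1ccc([C:9]#[CH:7])cc1>>C[c:8]1[o:2][cH:7][c:9](-c2ccc(Cl)cc2)[c:1](=[O:6])[cH:4]1`? The step drawn here, read from left to right, is a [4+2] cycloaddition of an alpha-oxoketene with an alkyne to a 4H-pyran-4-one. Start with the new bonds, and you count two: O2-C7 forms, and C1-C9 forms. Does any bond break outright? None does: every other change in the drawing is a change of order in a bond that stays.

Take the partners one at a time. In `C[C:8](=[O:2])[CH:4]=[C:1]=[O:6]` you have an open chain: a methyl group sits on C8, and the ketone oxygen O2 is doubly bonded to C8. Next along the chain comes C4, which bears one hydrogen. Then comes C1, the central carbon of the ketene unit, with O6 at the end. In `[CH:7]#[C:9]c1ccc(Cl)cc1` the triple bond runs between C7 and C9. C7 is the terminal carbon and bears one hydrogen. C9 bears the benzene ring, which carries a chlorine para to C9.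

Which end of the alkyne goes to which atom? O2 takes C7, the carbon with the hydrogen, and C1 takes C9, the carbon with the aryl group.

Now read the product, `C[c:8]1[cH:4][c:1](=[O:6])[c:9](-c2ccc(Cl)cc2)[cH:7][o:2]1`. It is a six-membered ring with one oxygen in it. Walk round it: O2, C7, C9, C1, C4, C8, and back to O2. What has become of the old bonds? O2-C8 drops to a single bond, and O2 is now the ring oxygen between C7 and C8. C8-C4 rises to a double bond. C4-C1 drops to a single bond. C7-C9 goes from a triple bond to a double bond.

And the groups on the ring? C1 keeps O6 as the ring's ketone group, and the aryl group on C9 stands right next to it. The methyl group stays on C8, beside the ring oxygen. C4 and C7 each keep their one hydrogen, and O2 bears nothing.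

How far a bond has come means the share that it has made of its change in Wiberg bond order between the path's two ends; energies are electronic, at B3LYP-D3(BJ)/def2-SVP, in the gas phase, counted from the complex of the two partners. The step has a barrier of 23.2 kcal/mol and a reaction energy of -56.0 kcal/mol. At the saddle point O2-C7 measures 2.07 Å (bond order 0.26) and C1-C9 measures 2.21 Å (bond order 0.26). At the saddle point the two forming bonds have come 24% of their way on the mean; its class, 244 steps computed alike, has a median of 24%, with eight of ten from 15% to 27%: this step lies inside that span. Cut in two at their median reaction energy, -58.4 kcal/mol, these steps part so: the more downhill half has its saddle points at a median of 23%, the other half at 25%: in this class the bonds have come less far at the saddle points of the more downhill steps; this step is of the less downhill half. Beside two other classes computed alike, from the most downhill on, each with its median reaction energy and the median of how far the bonds have come at its saddle points: this step's class, 244 steps: -58.4 kcal/mol, 24%; a 1,3-dipolar cycloaddition of a nitrile oxide to an imine, 35 steps: -33.2 kcal/mol, 24%; a retro-Diels-Alder loss of an alkene from a bicyclooctadiene to an arene, 114 steps: -5.2 kcal/mol, 51%. Of every 100 steps of this step's class 0 have the bond in O2-C7's place further along at the saddle point, 67 the one in C1-C9's place, and in 33 the two are level or no call can be made; in this step the two are level. In this step's class the bonds have come within 9 points of the class's median in eight of ten or more of the steps: so much to allow for on a next step of the class; less far the more downhill that next step is.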